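Start with the groups, as drawn in `C/[CH:7]=[CH:8]\N.[H]/N=[C:2](/C)[OH:1]>>[H]/N=[C:2](/C)[CH:7](C)[CH:8](N)[OH:1]`: C7 carries a methyl group and a hydrogen, C8 carries an amino group and a hydrogen, and on the other molecule C2 carries a methyl group, the hydroxyl oxygen O1 and a double bond to an imine nitrogen with its own hydrogen. In this step, as in every member of its class, a carbon-carbon bond forms, a carbon-oxygen bond forms, a carbon-oxygen bond breaks and a carbon-carbon double bond becomes a single bond; the members are steps that start from two molecules, all from a public data set and recomputed here. Membership goes by the changing bonds and by which of them share an atom, not by what else the molecules bear; the largest member has 10 non-hydrogen atoms. Note for later: the molecule holding C7 and C8 is an enamine, with its methyl and amino groups cis across the double bond between those two carbons. The partner is the imidic acid form of acetamide. Bond by bond: C2-C7 forms, O1-C8 forms, C2-O1 breaks, and C8-C7 drops to a single bond. Reacting atoms are C2, C7, C8 and O1, and at the saddle point they form a ring of four atoms. New in the product: an open chain in which C2 bears C7, its methyl group and the imine nitrogen. C7 bears C2, C8, a methyl group and a hydrogen. C8 bears the hydroxyl group, the amino group, a hydrogen and C7. Barriers from the separated molecules, in electronic energy, in the gas phase, on geometries optimised at B3LYP-D3(BJ)/def2-SVP. -2.8 kcal/mol: by so much this step's barrier moves from M06-2X/def2-TZVP, 53.3 kcal/mol, to ωB97M-V/def2-TZVP, 50.5 kcal/mol. In its class, 179 steps computed alike, the same change comes to -2.8 kcal/mol in the median and to between -4.1 kcal/mol and -1.7 kcal/mol in eight of ten: this step lies inside that span. What carries over to a next step computed alike is the barrier at M06-2X/def2-TZVP plus the class's median, with an allowance of 1.3 kcal/mol, as an estimate of the barrier at ωB97M-V/def2-TZVP: eight of ten or more of the counted steps lay inside. On this step itself the barrier at M06-2X/def2-TZVP lies 2.8 kcal/mol from the one at ωB97M-V/def2-TZVP; the median added brings it to 50.5 kcal/mol, 0.0 kcal/mol away: within the allowance. This step is one of the 179 steps counted.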